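`[CH3:7][CH2:4][CH2:6][C:5]#[N:9]`

What stays fixed has to be settled at the start. Both reactions run through a ring of six reacting atoms. In both, N9-H7 forms, C7-H7 breaks and C4-C6 breaks, and the nitrile chain falls apart into an alkene fragment and `C=C=N`. The hydrogen member is `[CH3:7][CH2:4][CH2:6][C:5]#[N:9]>>[CH2:7]=[CH2:4].[NH:9]=[C:5]=[CH2:6]`, starting from `CCCC#N`. The hydroxy member starts from `N#CCCCO` and gives `C=CO` as its alkene fragment.

What is changed? One hydrogen on C7 is replaced by a hydroxy group. C7 is itself a reacting atom: it gives up H7. How high is each climb, and what does the new group do to it? A convention is needed here: energies are given in electronic energy at ωB97M-V/def2-TZVP//B3LYP-D3(BJ)/def2-SVP in the gas phase, unless something else is named, and a barrier is counted from the minimum at the reactant end of the path. By the calculation, going from the hydrogen member to the hydroxy member raises the barrier in electronic energy above the minimum at the reactant end of the path at ωB97M-V/def2-TZVP//B3LYP-D3(BJ)/def2-SVP in the gas phase by 1.3 kcal/mol, from 72.7 kcal/mol to 74.0 kcal/mol.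

Where does the step end in each case? The calculation finds that the reaction energy in electronic energy between the minima at the two ends of the path at ωB97M-V/def2-TZVP//B3LYP-D3(BJ)/def2-SVP in the gas phase for the hydrogen member, 49.7 kcal/mol, is higher than that for the hydroxy member, 42.0 kcal/mol. On the position along the path, the transition state is late in both members.

What do the two transition states look like, bond by bond? For that, the charges are IAO charges and the bond orders are of Wiberg's kind, in the IAO basis, at B3LYP-D3(BJ)/def2-SVP. The group stands on C7. C7-H7 is the bond to ask about, and next to it the bond C4-C6. The calculation finds that at the transition state of the hydrogen member, C4-C6 and C7-H7 are about equally far along. It also finds that C7-H7 and C4-C6 are about equally far along at the transition state of the hydroxy member. Across the pair, the two members are about the same in the share of its change in bond order that N9-H7 has made, the share of its change in bond order that C7-H7 has made, the share of its change in bond order that C4-C6 has made, the charge on H7, the charge on C6 and the charge on N9, all at the transition state.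

What is left to differ? The charges on the two carbon atoms of the alkene fragment. On the carbon that bears the group, the calculation finds that the charge on C7 at the transition state of the hydroxy member, -0.04 e, is more positive than that at the transition state of the hydrogen member, -0.39 e. On its neighbour, the charge on C4 at the transition state of the hydroxy member, -0.26 e, is more negative than that at the transition state of the hydrogen member, -0.22 e.

Which charge on C4 goes with which barrier?

In this pair the lower barrier in electronic energy above the minimum at the reactant end of the path at ωB97M-V/def2-TZVP//B3LYP-D3(BJ)/def2-SVP in the gas phase goes with the less negative charge on C4 at the transition state.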